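The forecaster had before it two drawn structures, the list of bonds that change, and the level and medium of the calculation; it had no energy, no length and no bond order. To name the two molecules, partner A is `[CH2:3]=[CH:1][C:9](=[CH2:7])Br`, which bears C1, C3, C7 and C9, and partner B is `[CH2:8]=[CH:2]C(=O)N(C)C`, which bears C2 and C8. In partner A the bromine sits on C9, which is joined to C1 and to the methylene end C7, while C1 carries the other methylene end C3. In partner B the dimethylamide group is attached to C2, and C8 is an unsubstituted methylene end. In the product C3-C2 and C7-C8 are new bonds, so a six-membered carbon ring closes, with the double bond drawn between C1 and C9. The path treated is the endo one.

From these structures the forecaster reasoned that the amide group would draw electron density out of the alkene and leave C8 as its most exposed carbon. It thought that the bromine on C9 would feed some density toward C7. The two new bonds were therefore expected to be uneven at the saddle point. The forecaster expected the contact at C8 to be the tighter one, and it expected the contact at the amide-bearing C2 to stay longer. On the barrier, the forecaster argued that the nitrogen lone pair would compete for the carbonyl group and so weaken the amide as an activator. It judged that the bromine should change the diene only slightly, and it expected the climb to exceed that of a plain diene with a strongly activated alkene. The forecaster pictured both new bonds as still long at the saddle point, so the transition state should come at an early point of the path.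

The geometry is the natural place to start. At the amide-bearing carbon, the optimised structure has C3-C2 measuring 2.47 Å at the transition state. The forecast of 2.40 Å for C3-C2 was 0.07 Å too short, which counts as a hit. For the bond between the two methylene ends, the saddle point shows C7-C8 measuring 2.10 Å. On this second distance, the forecast of 2.12 Å for C7-C8 was 0.02 Å too long, which counts as a hit.

How far the bonding itself has come calls for a definition: bond orders are Wiberg bond orders in the IAO basis and charges are IAO charges, at B3LYP-D3(BJ)/def2-SVP. On that scale C3-C2 has covered 26% of the way to its product bond order at the transition state, and C7-C8 has covered 44% of the way to its product bond order. In the calculation, the two forming bonds have made 35% of their change in bond order on average. As to where the saddle point lies on the path, the blind forecast that the transition state would be early holds: the saddle point is early.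

What remains is the height of the climb, and a convention comes before it: unless something else is named, an energy here is an electronic energy at ωB97X-D/def2-TZVP on geometries from B3LYP-D3(BJ)/def2-SVP in the gas phase, and a barrier is counted from the separated molecules. A split of the energy at the level of the geometry is available, in which the 18.2 kcal/mol of electronic energy to distort partner A, the 8.6 kcal/mol of electronic energy to distort partner B and the electronic interaction energy of -17.0 kcal/mol between them add up to the barrier of 9.8 kcal/mol in electronic energy above the separated molecules at B3LYP-D3(BJ)/def2-SVP in the gas phase. With the larger basis the calculation arrives at a 17.2 kcal/mol barrier in electronic energy above the separated molecules at ωB97X-D/def2-TZVP//B3LYP-D3(BJ)/def2-SVP in the gas phase. Against this value, the blind forecast of 20.5 kcal/mol for the barrier in electronic energy above the separated molecules at ωB97X-D/def2-TZVP//B3LYP-D3(BJ)/def2-SVP in the gas phase was 3.3 kcal/mol too high.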